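`CC(=O)c1ccc([C:3]2=[CH:5][CH2:7][C:6](=O)[O:4][CH2:8]2)cc1`

As drawn, an aryl group stands on C3 of `CC(=O)c1ccc([C:3]2=[CH:5][CH2:7][C:6](=O)[O:4][CH2:8]2)cc1`: a benzene ring with an acetyl group para to the point where it joins C3. C3 is joined to its neighbour C5 by the double bond of the ring, and C5 carries one hydrogen. C7 and C8 are both methylene groups. C7 stands between C5 and the carbonyl carbon C6, and C8 stands between C3 and the ring oxygen O4. C6 also bears a carbonyl oxygen outside the ring, which has no label. Counted around the ring, the reactant is a cyclic ester with six ring members, five carbons and one oxygen. The acetyl group lies outside that ring, and its carbonyl group takes no part in the bonds that change.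

The whole change is written `CC(=O)c1ccc([C:3]2=[CH:5][CH2:7][C:6](=O)[O:4][CH2:8]2)cc1>>CC(=O)c1ccc([C:3]([CH:5]=[CH2:7])=[CH2:8])cc1.O=[C:6]=[O:4]`. The ring opens at two places: C7-C6 breaks and C8-O4 breaks. No hydrogen moves: C7 and C8 each keep two hydrogens, and C5 keeps its one. O4 and C6 leave with the unlabelled oxygen as carbon dioxide, `O=[C:6]=[O:4]`, and in that molecule O4-C6 rises to a double bond. In the carbon chain left behind, C7-C5 rises to a double bond, C3-C8 rises to a double bond, and C5-C3 drops to a single bond. The product of this chain is the diene `CC(=O)c1ccc([C:3]([CH:5]=[CH2:7])=[CH2:8])cc1`, whose four carbons run C8, C3, C5, C7, with C8 and C7 as its methylene ends. The aryl group stays on C3, now an inner carbon of the diene beside C5, and the acetyl group stays para on the benzene ring.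

A card of this reaction's class is counted over 34 reactions that we have computed ourselves, each with a path that joins its two ends; each is, as drawn, a retro-hetero-Diels-Alder loss of carbon dioxide from a 3,6-dihydro-2-pyranone to a diene; all of them start from a 3,6-dihydro-2-pyranone with a group at position 5. A barrier counts from the minimum at the reactant end of the path; all energies are electronic, at ωB97M-V/def2-TZVP//B3LYP-D3(BJ)/def2-SVP in the gas phase. Eight of ten barriers of the card lie between 44.6 kcal/mol and 47.2 kcal/mol; the median is 46.3 kcal/mol. Tried on its own members, each left out in turn, the median of the others misses the calculated barrier by 0.8 kcal/mol on the mean; 85% of these estimates lie within two kcal/mol. Made without this reaction, the estimate is 46.3 kcal/mol. Computed for this reaction itself, the barrier is 46.1 kcal/mol. This barrier lies inside the span in which eight of ten of the card's barriers lie. At 0.2 kcal/mol too high, the estimate's miss is smaller than the card's mean error of 0.8 kcal/mol. At the saddle point, for C7-C6 eight of ten of the card's reactions have 1.77 Å to 1.82 Å, the card estimates 1.79 Å, and the calculation gives 1.81 Å; for C8-O4 eight of ten of the card's reactions have 2.13 Å to 2.18 Å, the card estimates 2.16 Å, and the calculation gives 2.14 Å. By how far its bonds have changed, this is a central transition state.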